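We put the reaction on the board and take our time with it: `O=C[C:6]1([CH:7]=O)[CH2:4][CH2:5]1>>[CH2:4]=[CH2:5].O=C[CH:6]=[C:7]=O`.

The forecaster thought of a cheletropic fragmentation: ethylene would leave from C4 and C5, and the carbon left behind would be rescued from carbene character by a shift of H7 from C7 onto C6.

Let us read the drawing with that thought beside it. The reactant holds a three-membered ring. C6 is the ring carbon that bears the two formyl groups, C4 and C5 are the two methylene ends, and C7 is the formyl carbon that carries H7. On the right of the arrow stand ethylene, built from C4 and C5, and a ketene in which C6 holds the former H7 and the second formyl group is still a formyl group. One bond forms and three break: C6-H7 is the new bond, and C7-H7, C6-C4 and C6-C5 are lost. C6-C7 rises to a double bond, and C4-C5 rises to a double bond.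

How high should such a step be? The forecaster reasoned that two carbon-carbon sigma bonds would go with only partial compensation from the new pi bonds. It expected the carbonyl groups on C6 to lower the cost somewhat. It judged that a carbene-like centre flanked by two such groups would still be a poor structure.

Where on the path should the saddle point lie? The forecaster reasoned that it should come late because the step would be so endothermic and because the ketene would be reached only after the hydrogen had moved. It expected the two ring bonds to stretch as the ring opens. The hydrogen should slide across only once C6 could accept it. The forecaster pictured C6-C5 as stretched a long way at the saddle point. It expected C7-H7 to be stretched only modestly, since that transfer should be completed largely beyond the saddle point.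

Now we turn to the calculation, one item at a time. For everything that follows, energies are given in electronic energy at ωB97M-V/def2-TZVP//B3LYP-D3(BJ)/def2-SVP in the gas phase, unless something else is named, and a barrier is counted from the minimum at the reactant end of the path. For the whole step we write down a reaction energy in electronic energy between the minima at the two ends of the path at ωB97M-V/def2-TZVP//B3LYP-D3(BJ)/def2-SVP in the gas phase that comes to 16.9 kcal/mol. As for the climb to the saddle point, keeping the structures of the saddle point and of the minima on both sides as B3LYP-D3(BJ)/def2-SVP gave them, the barrier in electronic energy above the minimum at the reactant end of the path in the gas phase is 76.8 kcal/mol at B3LYP-D3(BJ)/def2-SVP, 84.1 kcal/mol at M06-2X/def2-TZVP and 81.7 kcal/mol at ωB97M-V/def2-TZVP. The blind forecast of 60.0 kcal/mol for the barrier in electronic energy above the minimum at the reactant end of the path at ωB97M-V/def2-TZVP//B3LYP-D3(BJ)/def2-SVP in the gas phase came out 21.7 kcal/mol too low.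

What does the top of the climb look like? On the ring we write C6-C5 measuring 1.54 Å at the reactant end of the path, then C6-C5 measuring 2.64 Å at the transition state. The forecast of 2.15 Å for C6-C5 came out 0.49 Å too short. The partner bond in the ring shows C6-C4 measuring 1.54 Å at the reactant end of the path, then C6-C4 measuring 2.50 Å at the transition state.

The hydrogen gets its own corner of the board. Here we have C7-H7 measuring 1.12 Å at the reactant end of the path, then C7-H7 measuring 1.25 Å at the transition state. For this bond, the forecast of 1.30 Å for C7-H7 came out 0.05 Å too long, which counts as a hit. The new bond to the same hydrogen has C6-H7 measuring 1.55 Å, then C6-H7 measuring 1.09 Å at the product end of the path.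

To follow the bonds themselves we switch from lengths to bond orders and charges: the bond orders are of Wiberg's kind, in the IAO basis and the charges are IAO charges, at B3LYP-D3(BJ)/def2-SVP. At the saddle point the ring keeps a C6-C4 bond order of 0.11 at the transition state and a C6-C5 bond order of 0.09. The hydrogen is shared between a C7-H7 bond order of 0.52 and a C6-H7 bond order of 0.31. Beside these stand a C6-C7 bond order of 1.57 and a C4-C5 bond order of 1.87. On the migrating atom we note H7 with a charge of 0.09 e at the reactant end of the path and H7 with a charge of 0.18 e at the transition state.

How far has each bond come? C6-C5 has covered 90% of the way to its product bond order, and C6-C4 has covered 87% of the way to its product bond order. C7-H7 has covered 43% of the way to its product bond order, and C6-H7 has covered 34% of the way to its product bond order. What about the sequence? Along the path the bonds change in one stage, and along the path C7-H7 lags behind C6-C5. The four forming and breaking bonds have made 64% of their change in bond order on average at the transition state, with a synchronicity of 0.74 at the transition state. As for where the saddle point lies on the path, the blind forecast that the transition state would be late holds: this is a late transition state.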